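`N#C[C:8]#[N+:3][O-:9].CCS(=O)(=O)[C:5]#[N:7]`

What is the barrier of this step, and how does its value depend on the kind of energy in which it is quoted?

The ring in which the bonds change has five atoms, C8, N3, O9, C5 and N7, and it belongs to the reaction `N#C[C:8]#[N+:3][O-:9].CCS(=O)(=O)[C:5]#[N:7]>>CCS(=O)(=O)[c:5]1[o:9][n:3][c:8](C#N)[n:7]1`. As drawn, from left to right, this step is a 1,3-dipolar cycloaddition of a nitrile oxide to a cyano group. The left-hand molecule brings the chain of C8, N3 and O9, with a triple bond C8-N3, a positive charge on N3 and a negative charge on O9; a cyano group stands on C8, outside the ring. The right-hand molecule brings the triple bond N7-C5, with the ethylsulfonyl group on C5. Two bonds form, C8-N7 and O9-C5, and they close a ring in which N3 stays bonded to both C8 and O9.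

Two questions are open. How high does the saddle point lie above the two separated molecules? How does that figure change on the way from bare electronic energy through the other kinds of energy?

The level is ωB97M-V/def2-TZVP//B3LYP-D3(BJ)/def2-SVP in the gas phase, the energies are given in electronic energy and a barrier is counted from the separated molecules, unless something else is named. The calculation gives a barrier of 13.7 kcal/mol above the separated molecules, in electronic energy at ωB97M-V/def2-TZVP//B3LYP-D3(BJ)/def2-SVP in the gas phase. The first correction is the zero-point energy. With it the step has a barrier of 13.8 kcal/mol above the separated molecules, in electronic energy with zero-point energy at ωB97M-V/def2-TZVP//B3LYP-D3(BJ)/def2-SVP in the gas phase. Going from electronic energy to electronic energy with zero-point energy at B3LYP-D3(BJ)/def2-SVP in the gas phase moves the barrier, counted from the separated molecules, by 0.1 kcal/mol: the two values count as about the same.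

Enthalpy is the next kind of energy. Here the step shows a barrier of 13.4 kcal/mol above the separated molecules, in enthalpy at ωB97M-V/def2-TZVP//B3LYP-D3(BJ)/def2-SVP in the gas phase. Going from electronic energy to enthalpy at B3LYP-D3(BJ)/def2-SVP in the gas phase moves the barrier, counted from the separated molecules, by 0.3 kcal/mol: the two values count as about the same.

The move to free energy comes next, at first with all vibrations treated harmonically and with a pressure as the reference. The step now carries a barrier of 24.6 kcal/mol above the separated molecules, in free energy (harmonic, 1 atm) at ωB97M-V/def2-TZVP//B3LYP-D3(BJ)/def2-SVP in the gas phase. Going from electronic energy to free energy (harmonic, 1 atm) at B3LYP-D3(BJ)/def2-SVP in the gas phase raises the barrier, counted from the separated molecules, by 10.9 kcal/mol.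

What does the treatment of the low modes do to this value? The saddle point now stands at a barrier of 25.6 kcal/mol above the separated molecules, in free energy (low modes after Grimme, 1 atm) at ωB97M-V/def2-TZVP//B3LYP-D3(BJ)/def2-SVP in the gas phase. Going from electronic energy to free energy (low modes after Grimme, 1 atm) at B3LYP-D3(BJ)/def2-SVP in the gas phase raises the barrier, counted from the separated molecules, by 11.9 kcal/mol.

One choice remains. The standard state is the reference condition to which a free energy refers each species, for a dissolved species a fixed concentration and for a gas a fixed pressure. Which values belong to the molar reference? The harmonic treatment yields a barrier of 22.7 kcal/mol above the separated molecules, in free energy (harmonic, 1 M) at ωB97M-V/def2-TZVP//B3LYP-D3(BJ)/def2-SVP in the gas phase. The treatment of the low modes yields a barrier of 23.7 kcal/mol above the separated molecules, in free energy (low modes after Grimme, 1 M) at ωB97M-V/def2-TZVP//B3LYP-D3(BJ)/def2-SVP in the gas phase.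

Where does the step lead? The step shows a reaction energy of -44.0 kcal/mol between the minima at the two ends of the path, in electronic energy at B3LYP-D3(BJ)/def2-SVP in the gas phase. The calculation finds a reaction energy of -53.0 kcal/mol between the minima at the two ends of the path, in electronic energy at ωB97M-V/def2-TZVP//B3LYP-D3(BJ)/def2-SVP in the gas phase.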